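On seeing the two reactants, `N[C:6](O)=[CH2:8]` and `C[C:5](=O)[NH2:3]`, the forecaster pictured the carbon-nitrogen bond of the amide adding across the carbon-carbon double bond of the other molecule through a ring of four atoms. The forecaster reasoned that such a ring would be a poor arrangement for a thermal addition of a single bond to a double bond. It reasoned that the orbital phases could hardly suit all the changing bonds at once. The forecaster argued that the amino and hydroxyl groups on C6 should make C8 the nucleophilic end of the double bond. The forecaster judged that the required regiochemistry would therefore run against polarity, with the nucleophilic N3 having to attach to C8 and C6 having to bond to the carbonyl carbon C5. The forecaster thought that giving up C5-N3 would also cost the amide its special stabilisation. From these reasons the forecaster expected a very high barrier. The forecaster thought that the product should lie only somewhat below the reactants, and it reasoned that this would not be enough to make the transition state early. The transition state was therefore expected to be central. The forecaster expected the new carbon-carbon bond to be about midstage and rather long because of the donors on C6, and it expected the amide bond to be clearly stretched.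

The drawn structures fix what has to change. In the product `C[C:5](=O)[C@@:6](N)(O)[CH2:8][NH2:3]` C5 is bonded to C6 and N3 to C8. C5-C6 forms, N3-C8 forms and C5-N3 breaks. C6-C8, drawn double in the reactant, drops to a single bond. The reacting atoms C5, N3, C8 and C6 make up a ring of four atoms at the saddle point.

For the geometry of that ring the calculation gives lengths of 1.90 Å for C5-C6 and 2.04 Å for N3-C8 and 1.55 Å for C5-N3 at the transition state. On the two bonds to nitrogen: C5-N3 at the transition state, 1.55 Å, is shorter than N3-C8, 2.04 Å. How much bonding stands behind these lengths needs a definition: the charges are IAO charges and the bond orders are of Wiberg's kind, in the IAO basis, at B3LYP-D3(BJ)/def2-SVP on the data set's geometries. The calculation then gives a C5-C6 bond order of 0.49 at the transition state and a C5-N3 bond order of 0.84. For the former double bond it gives a C6-C8 bond order of 1.22. As shares of the whole change: C5-C6 has made 53% of its change in bond order, and C5-N3 has made 32% of its change in bond order. For the bond to C8, N3-C8 has made 40% of its change in bond order. Over the ring, on average the three forming and breaking bonds stand at 42% of their change in bond order. The charges on the polar pair come out as a charge of 0.37 e on C5 and a charge of -0.47 e on N3.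

The height of the saddle point is the next question, and the convention comes with it: the level is B3LYP-D3/TZVP in the gas phase and the energies are given in electronic energy, unless something else is named; a barrier is counted from the separate reactants, each as the data set optimised it on its own. The RGD1 data set reports no path followed from this saddle point at a DFT level; it assigned the saddle point to this reaction with a trained classifier; the energies, at B3LYP-D3/TZVP, are the set's own, and the bond orders and charges are ours, at B3LYP-D3(BJ)/def2-SVP on the set's geometries. The calculation gives a barrier of 62.8 kcal/mol in electronic energy at B3LYP-D3/TZVP in the gas phase (above the separate reactants, each as the data set optimised it on its own). For the balance of the two sides it gives a reaction energy of -2.0 kcal/mol in electronic energy at B3LYP-D3/TZVP in the gas phase (between the molecules of the two sides, each as the data set optimised it on its own). The way back has a 64.8 kcal/mol reverse barrier in electronic energy at B3LYP-D3/TZVP in the gas phase (above the product as the data set optimised it on its own).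

On the barrier: the blind forecast of 55.0 kcal/mol for the barrier in electronic energy at B3LYP-D3/TZVP in the gas phase (above the separate reactants, each as the data set optimised it on its own) came out 7.8 kcal/mol too low. On the position of the saddle point: the blind forecast that the transition state would be central holds: this is a central transition state. On the new carbon-carbon bond: the blind forecast of 2.10 Å for C5-C6 at the transition state came out 0.20 Å too long. On the amide bond: the forecast of 1.95 Å for C5-N3 came out 0.40 Å too long.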